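`C[CH:2]([C:3](=O)O)[CH2:1][O:7]C=O`

What happens to the atoms when this acid comes apart, and where on the path does the hard part lie?

Good question, so let us begin with what the drawing tells us, before any calculation. C2 carries a methyl group and the carboxylic acid carbon C3. Next to it stands C1, a methylene carbon, and C1 carries O7, the oxygen of a formate ester. So the acid group and the ester oxygen sit on neighbouring carbons. The reaction as drawn is `C[CH:2]([C:3](=O)O)[CH2:1][O:7]C=O>>C[CH:2]=[CH2:1].O=C[O:7][C:3](=O)O`.

Now compare the two sides atom by atom. The reactant `C[CH:2]([CH2:1][O:7]C=O)[C:3](=O)O` gives two molecules: the alkene `[CH2:1]=[CH:2]C` and `O=C[O:7][C:3](=O)O`, in which O7 links the formyl group to C3. C3-O7 forms. C2-C3 breaks, and C1-O7 breaks. C2-C1 rises to a double bond. In the transition state the reacting atoms form a ring of four atoms: C1, C2, C3 and O7.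

Let me now retell what a forecaster reasoned from these structures with no numbers in hand. The forecaster reasoned that the four-atom ring and a weak nucleophile in O7 would decide the height of the barrier. It also guessed a figure for that barrier. The forecaster reasoned that C3 would be the electrophilic site because it bears two oxygens. It argued that O7 would swing onto C3 and build a partial bond there. It thought that C2-C3 should weaken only once that new bond had some strength. The forecaster concluded that these motions would be staggered and that the path would run in two stages under one saddle. The forecaster judged that much bond breaking would remain past the saddle. It expected a high-energy product pair as well, so the transition state should sit past the midpoint and count as late.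

Now we walk the path with the calculation in hand, and two conventions come first. The level is B3LYP-D3(BJ)/def2-SVP in the gas phase and the energies are given in electronic energy, unless something else is named; a barrier is counted from the minimum at the reactant end of the path. Charges are IAO charges and bond orders are Wiberg bond orders in the IAO basis.

Keep your eye on three bonds: C3-O7, C2-C3 and C1-O7. Look at these three at the opening point of the stretch. At 3% of the stretch of the path in which the bonds change the electronic energy at B3LYP-D3(BJ)/def2-SVP in the gas phase is 27.5 kcal/mol above the minimum at the reactant end of the path, with C3-O7 at 2.07 Å (bond order 0.09), C2-C3 at 1.55 Å (0.91), C1-O7 at 1.53 Å (0.86).

Now go to the top of the energy profile, look at the same three bonds, and ask where along the stretch the top lies. The transition state comes at 57% of the stretch of the path in which the bonds change. At 57% of the stretch of the path in which the bonds change the electronic energy at B3LYP-D3(BJ)/def2-SVP in the gas phase is 73.5 kcal/mol above the minimum at the reactant end of the path, with C3-O7 at 1.66 Å (bond order 0.55), C2-C3 at 1.84 Å (0.52), C1-O7 at 2.08 Å (0.27). At 57% of that stretch the path is not yet at its end: the energy there lies 53.6 kcal/mol above the minimum at the product end of the path. The step carries a 19.9 kcal/mol reaction energy in electronic energy between the minima at the two ends of the path at B3LYP-D3(BJ)/def2-SVP in the gas phase.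

Where does that place the transition state? The blind forecast that the transition state would be late does not hold: judged by how far the bond changes have come, the transition state is central.

Next comes the height of the climb, which is the number you asked about when you asked for the hard part. The climb comes out as a barrier of 73.5 kcal/mol in electronic energy above the minimum at the reactant end of the path at B3LYP-D3(BJ)/def2-SVP in the gas phase. Beside it stands a barrier of 76.1 kcal/mol in electronic energy above the minimum at the reactant end of the path at ωB97M-V/def2-TZVP//B3LYP-D3(BJ)/def2-SVP in the gas phase. The blind forecast of 56.0 kcal/mol for the barrier in electronic energy above the minimum at the reactant end of the path at B3LYP-D3(BJ)/def2-SVP in the gas phase lies 17.5 kcal/mol under the calculated value.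

What is the shape of the path? The blind forecast that the path would run in two stages does not hold: the path has a single stage.

How do the three bonds share out their change along the stretch? Take them one at a time. C1-O7 reaches half of its change at 45% of the stretch of the path in which the bonds change. C3-O7 reaches half of its change at 53% of that stretch. C2-C3 reaches half of its change at 60% of that stretch.

Now set the C1-O7 bond beside the other two at the saddle point. C1-O7 is further along than C3-O7 at the transition state, and C1-O7 is further along than C2-C3 at the transition state.

One more question concerns the pair at C3. On their sequence, the blind forecast that C3-O7 would change before C2-C3 along the path has the numbers leaning in its favour: they put C3-O7 ahead, though not by enough on every measure for a firm call.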